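Bonds first, with the whole step in view: `[CoH:4]<-1(<-[C-:5]#[O+])(<-[C-]#[O+])(<-[P:1](c2ccccc2)(c2ccccc2)c2ccccc2)<-[CH:3](=[CH2:6]1)COC/C(C)=C/CC/C(=C/CO)C>>[Co:4]([CH2:6][CH2:3]COC/C(C)=C/CC/C(C)=C/CO)(<-[C-:5]#[O+])(<-[P:1](c1ccccc1)(c1ccccc1)c1ccccc1)<-[C-]#[O+]`. C3-H4 forms while Co4-H4 and Co4-C3 turn into an agostic contact. The change drawn is an insertion of an alkene into a cobalt-hydrogen bond that gives the linear alkyl. The ligands of Co4 at the start include triphenylphosphine and two carbon monoxide ligands. Both energies and geometries were obtained with a neural network potential, OrbMol v2; OrbMol v2 approximates ωB97M-V/def2-TZVPD, and a small network taught at this level on like steps corrected energies and geometries alike.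

Now read the metal. Cobalt Co4 holds the hydride H4 directly, and it holds the alkene side-on through C3 and C6. C6 is the end carbon of that alkene, while C3 carries an ether chain with further alkenes along it, ending in an allylic alcohol. The atom that travels is H4, from the metal over to C3, and C6 stays on Co4 as the alkyl carbon.

The drawing leaves several things open. How does the alkene lie against the hydride before anything moves? At the start the alkene lies across the line from Co4 to H4, so its turn is part of the climb. Where does the phosphine stand during the step? On Co4, P1 starts opposite H4, and at the end it still stands opposite H4. Does H4 lose all touch with the metal? It is not drawn, but at the end H4 and C3 are still held by Co4, an agostic contact. Do the ligands swap seats anywhere? Forms with the ligands rearranged were not computed. Do the other alkenes or the alcohol compete for the metal? No other reactive group of the molecule was tried. Which spin state applies? The complex was treated as a singlet throughout.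

Now the shape at the three points. C3-H4 is 1.64 Å at the saddle point and 1.22 Å in the product form. On the side being given up, Co4-H4 runs from 1.45 Å in the reactant form to 1.48 Å at the saddle and to 1.62 Å in the product form. Co4-C3 passes from 2.06 Å in the reactant form to 2.12 Å at the saddle point and to 2.14 Å in the product form. For the carbon that stays on the metal, Co4-C6 moves from 2.08 Å at the transition state to 1.97 Å in the product form. Inside the old alkene, C3-C6 is 1.40 Å in the reactant form, 1.40 Å in the transition state and 1.47 Å in the product form. Among the ligands, Co4-P1 runs from 2.21 Å in the reactant form to 2.16 Å at the saddle and to 2.13 Å in the product form, and in the reactant form Co4-C5 is 1.76 Å, at the transition state 1.78 Å, in the product form 1.82 Å.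

Last come the energies. Numbers mean gas-phase electronic energy, measured from the first minimum. The step has to clear a 6.6 kcal/mol barrier. The barrier belongs to a single initial conformer. The second minimum sits 2.1 kcal/mol above the first. The product form sits behind a barrier of 4.5 kcal/mol for the way back. One note for your own estimates: zero-point energy is left out of the electronic energies, and a hydrogen moves in this step.

The calculation did not choose which carbon ends on cobalt; the drawing set it.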